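`C[C:4](=[O:2])[N:9](c1ccc(F)cc1)[SiH3:5]>>C/[C:4]([O:2][SiH3:5])=[N:9]\c1ccc(F)cc1`

`CC(=O)c1ccc([N:9]([SiH3:5])[C:4](C)=[O:2])cc1>>CC(=O)c1ccc(/[N:9]=[C:4](\C)[O:2][SiH3:5])cc1`

The pair shown is made of two reactions of a single class: from left to right as drawn, a 1,3-shift of a silyl group from nitrogen to oxygen each time.

Both reactions share one frame and one set of reacting atoms. On the left-hand side of each stands a single molecule in which N9 carries three substituents: the silyl group through Si5, a benzene ring, and the carbonyl carbon C4, which bears a methyl group and is double-bonded to O2. On the right-hand side of each stands a single molecule again, an isomer of the one on the left. The right-hand side has a bond that the left-hand side lacks, Si5-O2, and Si5-N9 is gone. N9-C4 rises to a double bond, and C4-O2 drops to a single bond. The one group that is changed is the ring substituent. In the fluoro member it is a fluorine atom; in the acetyl member it is an acetyl group, whose carbonyl is a second one and carries no label. On both sides of each reaction this group stands para to the ring carbon bonded to N9. The ring carbon that bears it lies four bonds from N9.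

The four reaction energies are computed at B3LYP-D3(BJ)/def2-SVP for the gas phase; neither kind of energy has structures of its own: structures and harmonic frequencies are those of B3LYP-D3(BJ)/def2-SVP; for both members the reaction energy is taken between the reactant and the product, each at its lowest located minimum, right-hand side less left-hand side; lower means more negative or less positive, and a lower member is named only where the two differ by more than 1.0 kcal/mol; zero-point correction means adding, for each molecule, the energy that its harmonic vibrations keep at absolute zero.

For the reaction energy in electronic energy the calculation returns 3.1 kcal/mol for the fluoro member and 1.7 kcal/mol for the acetyl member, so that the acetyl member lies 1.4 kcal/mol lower.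

The reaction energies in the zero-point-corrected energy are 3.2 kcal/mol (the fluoro member) and 1.8 kcal/mol (the acetyl member); the difference comes to 1.4 kcal/mol, and the lower value belongs to the acetyl member.

The difference, the acetyl member's reaction energy less the fluoro member's, is itself a reaction energy: that of a formal exchange, the acetyl member's reaction run forwards and the fluoro member's run backwards.

On going from electronic energy to the zero-point-corrected energy the reaction energy of the fluoro member shifts by +0.1 kcal/mol, the one of the acetyl member by +0.1 kcal/mol; the difference is -1.4 kcal/mol both times: unchanged to the tenth.

From 160 reactions of this class 216 pairs were formed and counted: the median sizes are 0.4 kcal/mol for the shift of a reaction energy and 0.2 kcal/mol for the change of a difference; in eight pairs out of ten the change stays at 0.3 kcal/mol or less; a lower member is named in electronic energy in 95 pairs; in the zero-point-corrected energy that member stays lower in 87, gives way in none, and the call is too close in 8; this pair was itself counted.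

If a further pair from the class is to be judged, no correction is applied: the difference in electronic energy is taken over in the zero-point-corrected energy, and eight times out of ten that misses by 0.3 kcal/mol or less; the ranking is kept in 87 of 95 ranked pairs; single reaction energies are shifted at least twice as much, 0.4 kcal/mol against 0.2 kcal/mol in the median; the 0.3 kcal/mol reflects how the differences scatter, not how accurate the harmonic treatment is.

In this pair the difference is the same to the tenth at both settings, within the rule's 0.3 kcal/mol; the acetyl member stays the lower member, in electronic energy and in the zero-point-corrected energy.

How often such an estimate holds was counted on some computed cases of the class; for further cases it may hold less often.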